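In `C[N+:5](=[CH2:8])[CH-:3]/[CH:7]=[C:9](/CC#N)[CH3:4]>>C[N:5]([CH3:8])/[CH:3]=[CH:7]\[C:9](CC#N)=[CH2:4]`, the bond H4-C8 has to form and the bond H4-C4 has to break. The step drawn here, read from left to right, is a [1,6] shift of hydrogen from a methyl group, cis to the dipole on the far carbon of the vinyl group, to the methylene end of a vinyl azomethine ylide, giving an N-methyl-1-aminodiene.

Reading the left side atom by atom, N5 carries a formal positive charge, a methyl group, a double bond to the methylene carbon C8 and a single bond to C3, and C3 carries the formal negative charge. C3 is joined to C7, C7 is doubly bonded to C9, and C9 bears the cyanomethyl group as well as the methyl carbon C4, which holds H4. The chain that links the two carbons exchanging H4 runs C4, C9, C7, C3, N5, C8, six atoms counted from end to end. On the right side the formal charges are gone: N5 is a neutral nitrogen with two methyl groups, and one of them is C8 with the former H4 on it. The drawing also shows changes along the chain. N5-C8 drops to a single bond. C7-C3 rises to a double bond. C9-C7 drops to a single bond. C4-C9 rises to a double bond.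

The saddle point for this transfer and the minima on both sides were optimised at B3LYP-D3(BJ)/def2-SVP, and each other level is a single point on those structures. How high does the saddle point stand above the reactant, and how far does that number differ from level to level on one fixed set of structures? What energy separates reactant and product at each level?

Energies are given in electronic energy at B3LYP-D3(BJ)/def2-SVP in the gas phase and a barrier is counted from the reactant at its lowest located minimum, unless something else is named. Beginning with the shifts, in electronic energy in the gas phase, the change from B3LYP-D3(BJ)/def2-SVP to M06-2X/def2-TZVP//B3LYP-D3(BJ)/def2-SVP raises the barrier, counted from the reactant at its lowest located minimum, by 2.5 kcal/mol. For the next single-point level, in electronic energy in the gas phase, the change from B3LYP-D3(BJ)/def2-SVP to ωB97M-V/def2-TZVP//B3LYP-D3(BJ)/def2-SVP raises the barrier, counted from the reactant at its lowest located minimum, by 1.3 kcal/mol.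

Now the barriers themselves. For the saddle point, the reference value is a 6.8 kcal/mol barrier in electronic energy above the reactant at its lowest located minimum at B3LYP-D3(BJ)/def2-SVP in the gas phase. A single point on the same structures yields a 7.8 kcal/mol barrier in electronic energy above the reactant at its lowest located minimum at M06-2X/6-311+G(d,p)//B3LYP-D3(BJ)/def2-SVP in the gas phase. Changing the basis set alone gives a 9.3 kcal/mol barrier in electronic energy above the reactant at its lowest located minimum at M06-2X/def2-TZVP//B3LYP-D3(BJ)/def2-SVP in the gas phase. Changing the functional on that basis set gives an 8.1 kcal/mol barrier in electronic energy above the reactant at its lowest located minimum at ωB97M-V/def2-TZVP//B3LYP-D3(BJ)/def2-SVP in the gas phase.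

The two ends of the step remain. For the optimised minima, the reference value is a reaction energy that comes to -18.9 kcal/mol in electronic energy between the reactant and the product, each at its lowest located minimum at B3LYP-D3(BJ)/def2-SVP in the gas phase. The first single point on these minima yields a reaction energy that comes to -22.7 kcal/mol in electronic energy between the reactant and the product, each at its lowest located minimum at M06-2X/6-311+G(d,p)//B3LYP-D3(BJ)/def2-SVP in the gas phase. With the basis set exchanged, the calculation has a reaction energy that comes to -21.5 kcal/mol in electronic energy between the reactant and the product, each at its lowest located minimum at M06-2X/def2-TZVP//B3LYP-D3(BJ)/def2-SVP in the gas phase. The final level in the series has a reaction energy that comes to -24.0 kcal/mol in electronic energy between the reactant and the product, each at its lowest located minimum at ωB97M-V/def2-TZVP//B3LYP-D3(BJ)/def2-SVP in the gas phase.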